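`c1ccc([C:7]#[N+:4][CH2-:5])cc1.Fc1cccc([C:6]#[CH:9])c1>>Fc1cccc([C:6]2=[CH:9][C:7](c3ccccc3)=[N:4][CH2:5]2)c1`

`[CH:7]#[N+:4][CH2-:5].Fc1cccc([C:6]#[CH:9])c1>>Fc1cccc([C:6]2=[CH:9][CH:7]=[N:4][CH2:5]2)c1`

Read from left to right, both reactions drawn here are of one class: each is a 1,3-dipolar cycloaddition of a nitrile ylide to an alkyne.

The single change between the two structures stands on C7: the phenyl member has a phenyl ring bonded there, and the hydrogen member has a hydrogen atom. In each member the reacting chain of the nitrile ylide runs from C7 through N4 to C5. C7 is triply bonded to N4, which bears a formal positive charge, and N4 is singly bonded to C5, a methylene end with a formal negative charge. The partner is one and the same terminal alkyne in both members: C9 bears a hydrogen atom, and C6 bears a benzene ring with a fluorine atom meta to C6. Two bonds form in each member, C7-C9 and C5-C6, and neither reaction breaks a bond as drawn. The C9-C6 triple bond drops to a double bond, and the carbon-nitrogen triple bond of the ylide is drawn double in the product. The group that varies sits directly on an atom that gains a bond, C7 being one end of the new C7-C9 bond. Each product is a five-membered ring of four carbon atoms and one nitrogen atom. The ring runs from N4 through C5, C6, C9 and C7 back to N4. C5 is a methylene group there, C6 carries the fluorophenyl ring, and C7 carries the phenyl ring in the phenyl member and the hydrogen atom in the hydrogen member.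

The kind of energy and the medium stay the same throughout: electronic energy, in the gas phase; gaps of 1.0 kcal/mol or less are left uncalled; the energies at both levels rest on the geometries optimised at B3LYP-D3(BJ)/def2-SVP; a barrier means, for both members, the height above the separated molecules.

The phenyl member's barrier stands at 3.8 kcal/mol and the hydrogen member's at 5.4 kcal/mol at B3LYP-D3(BJ)/def2-SVP; the gap is 1.6 kcal/mol, and the lower barrier is the phenyl member's.

At B3LYP-D3(BJ)/def2-TZVP the barrier is 5.5 kcal/mol for the phenyl member and 6.9 kcal/mol for the hydrogen member; between the two lies a gap of 1.4 kcal/mol, the phenyl member being the lower.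

Going from B3LYP-D3(BJ)/def2-SVP to B3LYP-D3(BJ)/def2-TZVP, the barrier of the phenyl member moves by +1.7 kcal/mol, that of the hydrogen member by +1.5 kcal/mol: the gap (the hydrogen member's barrier less the phenyl member's) goes from +1.6 kcal/mol to +1.4 kcal/mol and so moves by 0.2 kcal/mol.

For the 136 pairs counted in this class, which 153 reactions make up, the same change of level moves a barrier by 1.6 kcal/mol in the median and a pair's gap by 0.3 kcal/mol, sizes without sign; eight of ten gaps move by 0.6 kcal/mol or less; where the gap is called at B3LYP-D3(BJ)/def2-SVP, in 99 pairs, the order holds at B3LYP-D3(BJ)/def2-TZVP in 87, turns in none and is too close to call in 12; this pair is one of those counted.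

As for a further pair of this class, the gap at B3LYP-D3(BJ)/def2-SVP carries over to B3LYP-D3(BJ)/def2-TZVP as it is, within 0.6 kcal/mol in eight cases of ten; a barrier by itself moves by 1.6 kcal/mol in the median, at least twice as far as a gap (0.3 kcal/mol); none of these numbers says how accurate either level is.

For this pair the gap's move is 0.2 kcal/mol: within the 0.6 kcal/mol of eight in ten; the order of the two holds, with the phenyl member the lower at B3LYP-D3(BJ)/def2-SVP as at B3LYP-D3(BJ)/def2-TZVP.

How often such an estimate holds was counted on some computed cases of the class; for further cases it may hold less often.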